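Here are the bonds to make and to break, labelled on the drawing: `CC(=O)[N-:1][N+:4](C)=[CH2:7].O=[N+]([O-])[CH:8]=[CH2:9]>>CC(=O)[N:1]1[N:4](C)[CH2:7][C@H:8]([N+](=O)[O-])[CH2:9]1`. Two bonds have to be made, C7-C8 and N1-C9. Nothing breaks outright: C7-N4 drops to a single bond and C8-C9 drops to a single bond, so every atom stays attached to the neighbours it started with.

Take the left-hand partner, `[CH2:7]=[N+:4](C)[N-:1]C(C)=O`. It is a chain of three atoms: C7, a methylene end, is double-bonded to N4, and N4 is singly bonded to N1. N4 carries a methyl group and the formal plus charge. N1 carries an acetyl group and the formal minus charge. The ends of this chain are C7 and N1, and those two atoms take on new partners. The other partner, `[CH2:9]=[CH:8][N+](=O)[O-]`, is nitroethylene, with two carbons to offer: C8 holds the nitro group and one hydrogen, and C9 is the methylene end. Joining the two ends of a three-atom chain to the two ends of a double bond closes a ring.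

The product `CC(=O)[N:1]1[CH2:9][C@@H:8]([N+](=O)[O-])[CH2:7][N:4]1C` is a five-membered ring holding two adjacent nitrogens. Starting from the nitrogen with the acetyl group, the ring runs N1, N4, C7, C8, C9 and back to N1. The labels fix the orientation: the nitro-bearing C8 ends up bonded to C7, and C9 ends up bonded to N1. That places the nitro group on the ring carbon between the two methylene groups, C7 and C9. The formal charges on N1 and N4 are gone in the product, while the nitro group keeps its own as drawn. C8 is now a stereocentre, drawn with one configuration. C7-C8 and N1-C9 form in the same step, across one saddle point, and the shape of that transition state is endo. How high is that saddle point?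

Each number in a solvent rests on single points at the gas-phase geometries, in electronic energy at B3LYP-D3(BJ)/def2-SVP, and is set against the gas phase; the barrier is counted from the complex of the two partners; up to 0.5 kcal/mol counts as about the same. For this step the calculation finds a barrier of 2.7 kcal/mol in the gas phase. In acetonitrile the conductor-like model lowers the barrier by 0.7 kcal/mol and SMD lowers it by 0.7 kcal/mol. In toluene the conductor-like model lowers the barrier by 0.3 kcal/mol and SMD lowers it by 0.3 kcal/mol: both count as about the same as in the gas phase. Between the two solvents in the conductor-like model the barrier differs by 0.4 kcal/mol, which counts as about the same. By charge is meant the IAO charge. The labelled atoms are N1, N4, C7, C8 and C9 as drawn, where C7-C8 and N1-C9 form and C7-N4 and C8-C9 drop to a single bond. At the transition state the labelled atoms bear 0.16 e less charge, signs aside, than at the reactant end of the path. Of every 100 steps computed alike whose labelled atoms bear over 0.10 e less charge, signs aside, at the transition state, acetonitrile in the conductor-like model lowers the barrier in 31, leaves it about the same in 36 and raises it in 33: this step is one of the 31 with the lower barrier; in SMD acetonitrile lowers this step's barrier.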